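`C[SiH:7](C)[CH2:3]/[CH:5]=[CH:4]/C1OCCO1>>C[SiH:7](C)[C@H:4](C1OCCO1)[CH:5]=[CH2:3]`

`CC(C)C/[CH:4]=[CH:5]/[CH2:3][SiH:7](C)C>>CC(C)C[C@H:4]([CH:5]=[CH2:3])[SiH:7](C)C`

The pair shown is made of two reactions of a single class: from left to right as drawn, a 1,3-silyl shift of an allylsilane each time.

The single change between the two structures is the group on C4: the 1,3-dioxolan-2-yl member carries a 1,3-dioxolan-2-yl group there, the isobutyl member an isobutyl group. On the left-hand side of each reaction stands an allylsilane: the dimethylsilyl group is attached through Si7 to the methylene carbon C3, and C5 is joined to C4 by a double bond. On the right-hand side stands an isomer in which Si7 is attached to C4, and C3 is the terminal methylene of a vinyl group. In both reactions the right-hand side has the Si7-C4 bond, which the left-hand side lacks, and Si7-C3 is gone. C3-C5 rises to a double bond, and C5-C4 drops to a single bond. The 1,3-dioxolan-2-yl group is a five-membered ring with two oxygen atoms, attached through the carbon between them. The isobutyl group is an open chain, attached through its methylene carbon. On the left-hand side the changed group stands on the alkene carbon C4. On the right-hand side it stands on the same atom, now a saturated carbon that bears Si7 and C5, so in each member it sits directly on an atom whose bonds change.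

Gas phase and electronic energy are common to the four reaction energies; structures are not part of the comparison: reactants and products are those optimised at B3LYP-D3(BJ)/def2-SVP for both levels; one definition serves both members: right-hand side less left-hand side, taken between the reactant and the product, each at its lowest located minimum; which member has the lower, that is the more negative, reaction energy is said only for differences above 1.0 kcal/mol.

At B3LYP-D3(BJ)/def2-SVP, -0.2 kcal/mol is computed as the reaction energy of the 1,3-dioxolan-2-yl member, 3.2 kcal/mol as that of the isobutyl member: the 1,3-dioxolan-2-yl member is lower in reaction energy by 3.4 kcal/mol.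

The reaction energies at ωB97M-V/def2-TZVP are 0.4 kcal/mol (the 1,3-dioxolan-2-yl member) and 2.6 kcal/mol (the isobutyl member); the difference comes to 2.2 kcal/mol, and the lower value belongs to the 1,3-dioxolan-2-yl member.

The isobutyl member's reaction energy less the 1,3-dioxolan-2-yl member's equals the energy of an exchange on paper, in which the isobutyl member's reaction runs forwards and the 1,3-dioxolan-2-yl member's backwards.

Putting ωB97M-V/def2-TZVP in place of B3LYP-D3(BJ)/def2-SVP shifts the 1,3-dioxolan-2-yl member's reaction energy by +0.6 kcal/mol and the isobutyl member's by -0.6 kcal/mol; with its sign, the difference is +3.4 kcal/mol before and +2.2 kcal/mol after the change, 1.2 kcal/mol apart.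

For 245 pairs from 186 reactions of the class, a reaction energy shifts by 0.8 kcal/mol in the median, a difference by 0.6 kcal/mol (sizes only); eight in ten differences change by 1.6 kcal/mol at most; 137 pairs can be ranked at B3LYP-D3(BJ)/def2-SVP, and at ωB97M-V/def2-TZVP the ranking is unchanged in 94, reversed in none and lost, as too close, in 43; that count includes this pair.

If the pair is a new one of this class, take the difference as it stands at B3LYP-D3(BJ)/def2-SVP and use that value at ωB97M-V/def2-TZVP: eight pairs out of ten stay within 1.6 kcal/mol; the lower member stays the lower in 94 of 137 pairs that can be ranked; for a single reaction energy the median shift is 0.8 kcal/mol, above the difference's 0.6 kcal/mol yet under two times that; whether either level is right in itself, these counts do not say.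

Carried over unchanged, this pair's difference would be off by 1.2 kcal/mol, within the 1.6 kcal/mol allowed; the ranking is the same both times: the 1,3-dioxolan-2-yl member lies lower at B3LYP-D3(BJ)/def2-SVP and at ωB97M-V/def2-TZVP.

How often such an estimate holds was counted on some computed cases of the class; for further cases it may hold less often.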